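A: The step as drawn is `C[Si](C)(C)[C:9]1=[CH:3][C@@:4]2(F)[C:1](=O)[O:10][C@@H:8]1[CH:11]=[CH:7]2>>O=[C:1]=[O:10].C[Si](C)(C)[c:9]1[cH:8][cH:11][cH:7][c:4](F)[cH:3]1`. C4 carries the fluorine and the carbonyl carbon C1, and its ring neighbours are C3 and C7. C8 carries one hydrogen and the ester oxygen O10, and it stands next to C9, which carries the trimethylsilyl group.

B: So the ester group links C4 to C8?

A: Yes. C1 and O10 are one bridge between those two carbons, C3 and C9 are a second, with a double bond, and C7 and C11 are a third, also with a double bond.

B: What has to happen to reach the right-hand side?

A: Carbon dioxide leaves, and it takes C1 and O10 with it. Two bonds break for that: C4-C1 and C8-O10.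

B: And the six carbons that stay behind?

A: C3, C4, C7, C8, C9 and C11 are a ring already in the reactant. In the product that ring is a benzene ring with the fluorine on C4 and the silyl group on C9. C3 stands between those two carbons, so the two groups are meta to each other.

B: Which bonds in that ring change?

A: C4-C7, C4-C3, C11-C8 and C8-C9 are single bonds as drawn in the reactant, and each gains double-bond character. C7-C11 and C3-C9 are double bonds as drawn, and they end up as ring bonds of the benzene.

B: And the piece that leaves?

A: O10-C1 rises to a double bond, and C1 then carries two double bonds to oxygen.

B: How high is the barrier to this loss of carbon dioxide?

A: Energies are electronic, at B3LYP-D3(BJ)/def2-SVP; the barrier is counted from the minimum at the reactant end of the path; each number in a solvent rests on single points at the gas-phase geometries and is set against the gas phase; 0.5 kcal/mol or less counts as about the same. For this step the calculation finds a barrier of 13.7 kcal/mol in the gas phase.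

B: The conductor-like model lowers the barrier by 0.9 kcal/mol in acetonitrile and lowers it by 0.4 kcal/mol in toluene: the second counts as about the same as in the gas phase.

A: SMD lowers the barrier by 0.7 kcal/mol in acetonitrile and lowers it by 0.3 kcal/mol in toluene: the second counts as about the same as in the gas phase.

B: Which of the two continuum models is used, the conductor-like one or SMD, moves the barrier by no more than 0.5 kcal/mol for either solvent.

A: By charge is meant the IAO charge. The labelled atoms are the ring carbons C3, C4, C7, C8, C9 and C11, the carbonyl carbon C1 and the ester oxygen O10; at them C4-C1 and C8-O10 break, O10-C1, C4-C7, C4-C3, C11-C8 and C8-C9 gain bond order, and C7-C11 and C3-C9 lose bond order. At the transition state the labelled atoms bear about as much charge, signs aside, as at the reactant end of the path. In every 100 steps computed alike whose labelled atoms bear about as much charge, signs aside, at the transition state, acetonitrile in the conductor-like model lowers the barrier in 51, raises it in 16 and leaves it about the same in 33: this step belongs to the 51 with the lower barrier; in SMD acetonitrile lowers this step's barrier.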